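Student: How close can one get to the barrier and the saddle-point geometry of this fragmentation from the drawn structures alone?

Let us take one case where somebody tried. The forecaster could see the reactant `C=[CH:1][C@H:7](O)[C:2](C)(C)[OH:6]`, the two products `CC(C)=CO` and `C=CO`, and the list of the bonds that change. No energy, length or bond order of the calculation was available to it.

What the drawing shows is this. O6 is the hydroxyl oxygen on C2, the carbon that bears two methyl groups. C7 stands next to C2 and bears a hydroxyl group of its own. C1 is the inner carbon of the vinyl group and is joined to C7. In the step, C1-O6 forms, C7-C1 breaks and C2-O6 breaks, while C2-C7 rises to a double bond. The reacting atoms C1, C7, C2 and O6 make a ring of four atoms at the transition state.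

The forecaster reasoned that orbital overlap in this small ring would be poor for an oxygen moving across a carbon-carbon bond. It reasoned that the barrier should be large without a catalyst. The two methyl groups on C2 were expected to support positive character there as O6 leaves. The hydroxyl group on C7 was expected to help the new double bond, and the forecaster thought that this would ease the breaking side. For the geometry, it pictured both partial carbon-oxygen bonds as long and roughly balanced, and O6 should then stand somewhat further from C2 than from C1. The forecaster judged the driving force to be slight, so it expected a transition state midway between the two ends.

Now to the optimised saddle point, beginning with the bond that forms. The calculation finds a C1-O6 distance of 1.54 Å at the transition state. For that contact, the forecast of 2.05 Å for C1-O6 was 0.51 Å too long. The departing oxygen comes next: the structure shows a C2-O6 distance of 1.43 Å at the reactant end of the path and a C2-O6 distance of 1.96 Å at the transition state. The forecast of 2.10 Å for C2-O6 was 0.14 Å too long, which counts as a hit.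

How far have the bonds come at that point? A convention is needed here: charges are IAO charges and bond orders are Wiberg bond orders in the IAO basis, at B3LYP-D3(BJ)/def2-SVP. By that measure, C1-O6 has made 66% of its change in bond order at the transition state, and C2-O6 has made 60% of its change in bond order. For the carbon-carbon bond, C7-C1 has made 21% of its change in bond order. Over all of them, the three forming and breaking bonds have made 49% of their change in bond order on average. As to where the saddle point lies on the path, the blind forecast that the transition state would be central holds: the transition state is central.

The height of the saddle point remains. One convention for it: energies are given in electronic energy at ωB97M-V/def2-TZVP//B3LYP-D3(BJ)/def2-SVP in the gas phase, unless something else is named, and a barrier is counted from the minimum at the reactant end of the path. The climb comes out as a 78.9 kcal/mol barrier in electronic energy above the minimum at the reactant end of the path at ωB97M-V/def2-TZVP//B3LYP-D3(BJ)/def2-SVP in the gas phase. Against this number, the blind forecast of 58.0 kcal/mol for the barrier in electronic energy above the minimum at the reactant end of the path at ωB97M-V/def2-TZVP//B3LYP-D3(BJ)/def2-SVP in the gas phase was 20.9 kcal/mol too low.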